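Look at the board with me: `CCC(=O)c1ccc[n:1][c:6]1[N:4]=[N+:8]=[N-:7]>>CCC(=O)c1ccc[n:1]2[c:6]1[n:4][n:8][n:7]2`. On seeing these structures the forecaster pictured the lone pair on N1 attacking the azide terminus N7. As drawn, from left to right, this step is an azide-tetrazole ring closure.

Now read the drawing with me. The azide chain runs N4, N8, N7 and hangs on C6, and C6 is bonded to the ring nitrogen N1. As drawn, N8 carries a formal plus charge and N7 a formal minus. The carbon on the other side of C6 bears the propanoyl ketone, and that group appears unchanged on both sides. What has to happen? One new bond forms, N1-N7, and nothing breaks as drawn. The product has a five-membered ring fused to the six-membered ring. Count that new ring yourself: one carbon and four nitrogens.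

How hard should this step be? The forecaster reasoned that the ketone would pull electron density from N1. That pull should leave the lone pair a poorer nucleophile and should raise the barrier somewhat. The forecaster judged N1 only moderately nucleophilic and the azide terminus a poor electrophile. It concluded that the barrier would be real and put a figure on it.

What about the shape of the transition state? The forecaster reasoned that a fused bicyclic product and a modest driving force would place the transition state roughly midway. It expected the forming N1-N7 distance to lie beyond the final ring bond and inside the sum of the van der Waals radii. The forecaster guessed one value for that distance and a central position.

Now you put down the pencil and turn to the calculation. Before any energy comes in, note that what follows is electronic energy at PBE0-D3(BJ)/def2-TZVP on geometries from B3LYP-D3(BJ)/def2-SVP in the gas phase wherever nothing else is named, with each barrier counted from the reactant at its lowest located minimum.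

How high is the climb? The calculation gives a barrier of 18.8 kcal/mol in electronic energy above the reactant at its lowest located minimum at PBE0-D3(BJ)/def2-TZVP//B3LYP-D3(BJ)/def2-SVP in the gas phase. The blind forecast of 23.0 kcal/mol for the barrier in electronic energy above the reactant at its lowest located minimum at PBE0-D3(BJ)/def2-TZVP//B3LYP-D3(BJ)/def2-SVP in the gas phase lies 4.2 kcal/mol over the calculated value.

And the two ends of the step? Between them stands a reaction energy of -6.6 kcal/mol in electronic energy between the separate, relaxed molecules of the two sides at PBE0-D3(BJ)/def2-TZVP//B3LYP-D3(BJ)/def2-SVP in the gas phase. Is there a stop along the path? The path runs in one stage, and the saddle point has a single imaginary frequency of 262i cm-1.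

Next, the forming bond. It ends with an N1-N7 distance of 1.36 Å at the product end of the path. Walk back along the path and you meet an N1-N7 distance of 2.02 Å at the transition state. The forecast of 2.05 Å for N1-N7 is 0.03 Å longer than the calculated value and counts as a hit.

How far have the atoms come by then? For this question, by bond order is meant the Wiberg bond order in the IAO basis, by charge the IAO charge, at B3LYP-D3(BJ)/def2-SVP. Take the two nitrogens that meet. The ring nitrogen carries -0.32 e on N1 at the reactant end of the path and -0.19 e on N1 at the transition state. The azide terminus carries -0.12 e on N7 at the reactant end of the path and -0.06 e on N7 at the transition state. Then the bonds: the optimised structure has N1-N7 with a bond order of 0.41, C6-N4 with a bond order of 1.17 and N8-N7 with a bond order of 2.13. N1-N7 has covered 34% of the way to its product bond order. The blind forecast that the transition state would be central does not hold: the transition state is early.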